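Look at both ends of this step, with labels on the reacting atoms: `C/[N:6]=[C:3](C)/[CH:9]=[C:5](/C)[O:1][C:4](=O)c1cccnc1>>C[N:6](/[C:3](C)=[CH:9]\[C:5](C)=[O:1])[C:4](=O)c1cccnc1`. The step drawn here, read from left to right, is a 1,5-shift of an acyl group from oxygen to nitrogen. Which groups sit on or next to the reacting atoms? On the left, a methyl group stands on N6, another on C3 and a third on C5, and C9 between those two carbons carries a single hydrogen. C4 is a carbonyl carbon bearing a pyridine ring, attached through a ring carbon one atom away from the ring nitrogen. What is the molecule on the left, then? It is an enol ester: O1 joins C4 to C5, the alkene of C5 and C9 belongs to the enol part, and C3 and N6 make up an imine at the far end of that chain. You can walk from O1 to N6 along five atoms, O1, C5, C9, C3, N6, and C4 is bound at the oxygen end. And the molecule on the right? It is an amide, with C4 now an amide carbon on N6, and that nitrogen also bears the alkene of C3 and C9, which ends in a ketone at C5. Which bonds are new, and which are gone? N6-C4 forms and O1-C4 breaks. Along the chain, C5-O1 rises to a double bond and C9-C5 drops to a single bond. C3-C9 rises to a double bond and N6-C3 drops to a single bond. The two reaction energies told here are taken between the reactant and the product, each at its lowest located minimum, as the product side's energy less the reactant side's; the class is one in which one molecule becomes another; everything here is at B3LYP-D3(BJ)/def2-SVP in the gas phase, the geometries and harmonic frequencies too. The electronic reaction energy of this step, -10.1 kcal/mol, becomes -9.5 kcal/mol with zero-point energy: the correction amounts to +0.6 kcal/mol. The correction is a change in zero-point energy, the energy that every vibration keeps even at absolute zero: as many molecules leave as entered, and what changes is how stiff the vibrations are. Over 14,077 computed steps of every class in which one molecule becomes another (up to 26 non-hydrogen atoms), the median of the corrections is 0.0 kcal/mol and four in five fall between -0.9 kcal/mol and +1.8 kcal/mol; for a step whose class is not counted, that gives: the electronic reaction energy as it stands, margin 1.8 kcal/mol. Narrowed to this class (156 counted steps) the median correction is +0.8 kcal/mol and four in five fall between +0.3 kcal/mol and +1.3 kcal/mol; the step told here stands inside that range. The reaction energy with zero-point energy of a further step of this class is estimated by its electronic reaction energy plus 0.8 kcal/mol, the margin being 0.5 kcal/mol (how far that range reaches from its median); such a margin covers the correction alone and says nothing of how accurate either reaction energy is. Here the rule by the count of molecules leaves -10.1 kcal/mol as it stands, and the calculation gives -9.5 kcal/mol: a gap of 0.6 kcal/mol, inside that rule's margin of 1.8 kcal/mol. By the class's median, -10.1 kcal/mol plus 0.8 kcal/mol, the estimate for this step is -9.3 kcal/mol: a gap of 0.2 kcal/mol to the computed -9.5 kcal/mol, inside the class's margin of 0.5 kcal/mol; on this step the class's rule is the closer of the two.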